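What bonds must be made and broken in `CC(=O)[N-:7]/[N+:5](C)=[N:6]/C.C[C:1](C)=[CH2:2]>>CC(=O)[N:7]1[N:5](C)[N:6](C)[CH2:2][C:1]1(C)C`, how high is the barrier of this step, and what margin belongs on a further step of its class?

Two bonds have to be made, N6-C2 and N7-C1, and no atom parts from another: N6-N5 drops to a single bond, and C2-C1 drops to a single bond. As drawn, from left to right, this step is a 1,3-dipolar cycloaddition of an azimine to an alkene.

The azimine is an open chain of three nitrogens, N7, N5 and N6. N7 is a terminal atom with the formal negative charge, and it bears an acetyl group. The central N5 bears a methyl group and the formal positive charge, and a double bond joins it to N6. N6, the other terminal atom, bears a methyl group. In the alkene, C1 bears two methyl groups and C2 is a methylene end. N6 bonds to the methylene end C2, and N7 bonds to C1, the carbon with the two methyl groups. The new ring of the product has five members, N7, N5, N6, C2 and C1, and it carries no formal charge. C1 is now a quaternary carbon, and each of the three nitrogens has three single bonds.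

Measured from the separated molecules, the two barriers share one level, B3LYP-D3(BJ)/def2-SVP, which also gave geometries and harmonic frequencies; each gas counts as ideal, 1 atm, 298.15 K; in this class two molecules meet at the saddle point. To the electronic barrier are added the changes in zero-point energy and thermal enthalpy and the entropy term, which is minus the temperature times the change in entropy. In free energy the barrier of this step reads 23.7 kcal/mol, in electronic energy 8.3 kcal/mol: they differ by the correction, +15.4 kcal/mol. By itself the entropy term is +14.5 kcal/mol: two molecules that moved freely are one unit at the saddle point, and that motion is now vibration. 198 steps of the class are counted: their median correction is +15.4 kcal/mol, and four of five run from +14.1 kcal/mol to +16.4 kcal/mol; this step's correction lies inside that range. Adding 15.4 kcal/mol to the electronic barrier of each of these steps gave the one in free energy to within 1.3 kcal/mol in at least four cases in five: the margin to keep. On this step the rule predicts 23.7 kcal/mol, the calculation finds 23.7 kcal/mol, 0.0 kcal/mol away, inside the margin. This step's electronic barrier is better taken from ωB97M-V/def2-TZVP, which on the same geometries gives 15.9 kcal/mol.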